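`C1CC1[N+:1](=[CH2:6])[O-:9].FC(F)(F)[CH:2]=[CH2:4]`

On N1 of `C1CC1[N+:1](=[CH2:6])[O-:9]` sits a cyclopropyl group, O9 is bonded to N1, and C6 is a bare methylene end. In `FC(F)(F)[CH:2]=[CH2:4]` the trifluoromethyl group stands on C2, next to the methylene end C4. The step as drawn is `C1CC1[N+:1](=[CH2:6])[O-:9].FC(F)(F)[CH:2]=[CH2:4]>>FC(F)(F)[C@H:2]1[CH2:6][N:1](C2CC2)[O:9][CH2:4]1`.

As drawn, from left to right, this step is a 1,3-dipolar cycloaddition of a nitrone to an alkene.

Which bonds must change? C6-C2 and O9-C4 form, and these two new bonds close a five-membered ring of N1, O9, C4, C2 and C6. C6-N1 and C2-C4 each drop to a single bond. The saddle point studied here is exo, with the reacting atoms in a ring of five.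

How hard should the climb be? The forecaster reasoned that a nitrone with no carbon substituent on C6 should be fairly reactive. The trifluoromethyl group was expected to lower the frontier orbital energies of the alkene, but it should give a limited acceleration without conjugation. The cyclopropyl group on N1 was expected to add little to the barrier.

And how far down should the step lead? The forecaster argued that a carbon-carbon pi bond and the pi system of the nitrone would be traded for two new sigma bonds. It expected the saturated ring to cost little, and that trade should release much energy.

So how high is the barrier? Unless something else is named, barriers are counted from the separated molecules and given in electronic energy, in the gas phase, at ωB97M-V/def2-TZVP//B3LYP-D3(BJ)/def2-SVP. For this saddle point the calculation arrives at a barrier of 10.0 kcal/mol in electronic energy above the separated molecules at ωB97M-V/def2-TZVP//B3LYP-D3(BJ)/def2-SVP in the gas phase. The blind forecast of 13.5 kcal/mol for the barrier in electronic energy above the separated molecules at ωB97M-V/def2-TZVP//B3LYP-D3(BJ)/def2-SVP in the gas phase lies 3.5 kcal/mol over the calculated value.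

What do other levels make of the same structures? On the geometries optimised at B3LYP-D3(BJ)/def2-SVP, the saddle point's and those of the minima on both sides, the barrier in electronic energy above the separated molecules in the gas phase comes to 4.9 kcal/mol at B3LYP-D3(BJ)/def2-SVP, 7.8 kcal/mol at PBE0-D3(BJ)/def2-TZVP, 10.1 kcal/mol at ωB97X-D/6-311+G(d,p), 11.9 kcal/mol at ωB97X-D/def2-TZVP and 10.0 kcal/mol at ωB97M-V/def2-TZVP.

How far does each one stand from the level that made the geometries? Set against B3LYP-D3(BJ)/def2-SVP, PBE0-D3(BJ)/def2-TZVP//B3LYP-D3(BJ)/def2-SVP raises the barrier, counted from the separated molecules, by 2.9 kcal/mol; both barriers are in electronic energy in the gas phase. Next, set against B3LYP-D3(BJ)/def2-SVP, ωB97X-D/6-311+G(d,p)//B3LYP-D3(BJ)/def2-SVP raises the barrier, counted from the separated molecules, by 5.2 kcal/mol; both barriers are in electronic energy in the gas phase. Last of the three, set against B3LYP-D3(BJ)/def2-SVP, ωB97X-D/def2-TZVP//B3LYP-D3(BJ)/def2-SVP raises the barrier, counted from the separated molecules, by 7.0 kcal/mol; both barriers are in electronic energy in the gas phase.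

What does a surrounding continuum do to the barrier? Going from the gas phase to a conductor-like polarizable continuum model of toluene at B3LYP-D3(BJ)/def2-SVP, in electronic energy, raises the barrier, counted from the separated molecules, by 1.3 kcal/mol. For the same solvent, going from the gas phase to the SMD (solvation model based on density) continuum model of toluene at B3LYP-D3(BJ)/def2-SVP, in electronic energy, moves the barrier, counted from the separated molecules, by 0.8 kcal/mol: the two values count as about the same. Turning to the other solvent, going from the gas phase to a conductor-like polarizable continuum model of acetonitrile at B3LYP-D3(BJ)/def2-SVP, in electronic energy, raises the barrier, counted from the separated molecules, by 2.4 kcal/mol. With its second model, going from the gas phase to the SMD (solvation model based on density) continuum model of acetonitrile at B3LYP-D3(BJ)/def2-SVP, in electronic energy, raises the barrier, counted from the separated molecules, by 1.2 kcal/mol.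

Where does the step lead? The step shows a reaction energy that comes to -36.9 kcal/mol in electronic energy between the separate, relaxed molecules of the two sides at ωB97M-V/def2-TZVP//B3LYP-D3(BJ)/def2-SVP in the gas phase. The blind forecast of -31.0 kcal/mol for the reaction energy in electronic energy between the separate, relaxed molecules of the two sides at ωB97M-V/def2-TZVP//B3LYP-D3(BJ)/def2-SVP in the gas phase lies 5.9 kcal/mol over the calculated value. The path shows a reaction energy that comes to -28.1 kcal/mol in electronic energy between the minima at the two ends of the path at ωB97M-V/def2-TZVP//B3LYP-D3(BJ)/def2-SVP in the gas phase. The same path also shows a reaction energy that comes to -23.3 kcal/mol in electronic energy between the minima at the two ends of the path at B3LYP-D3(BJ)/def2-SVP in the gas phase.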